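`C=C[N:9]=[N+:6]=[N-:2].c1cc(C[C:3]#[CH:8])co1>>C=C[n:9]1[n:6][n:2][c:3](Cc2ccoc2)[cH:8]1`

`C=C[N:9]=[N+:6]=[N-:2].CC(=O)OCC[C:3]#[CH:8]>>C=C[n:9]1[n:6][n:2][c:3](CCOC(C)=O)[cH:8]1`

The two reactions drawn here belong to one class: read from left to right, each is a 1,3-dipolar cycloaddition of an azide to an alkyne.

The azide partner is the same in both: vinyl azide, with a vinyl group on N9, then the chain N9, N6, N2, the formal plus charge on N6 and the formal minus charge on N2. The other partner is in both cases a terminal alkyne, with a hydrogen on C8 and a carbon chain on C3. Two bonds form, N9-C8 and N2-C3, and none breaks as drawn: C8 stays joined to C3 and N6 stays joined to N2, now as bonds of the new ring. What differs is the end of the chain on C3. C3 carries a methylene in both alkynes. In the 3-furyl member that methylene holds a furan ring, joined through a ring carbon; in the acetoxymethyl member it holds a further methylene bearing an acetate ester through its oxygen. Either way the changed group sits further off, with that methylene between it and C3, on no reacting atom and next to none. Each product is a five-membered triazole ring of N9, N6, N2, C3 and C8, with the vinyl group on N9, a hydrogen on C8 and the chain on C3; the furan ring or the ester comes through untouched.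

Gaps of 1.0 kcal/mol or less are left uncalled; no structure is optimised anew for either level: the geometries are those of B3LYP-D3(BJ)/def2-SVP; electronic energy and the gas phase apply to every barrier here; either member's barrier starts from the separated molecules.

At B3LYP/def2-SVP one finds a barrier of 18.7 kcal/mol for the 3-furyl member and of 21.0 kcal/mol for the acetoxymethyl member; between the two lies a gap of 2.3 kcal/mol, the 3-furyl member being the lower.

At B3LYP-D3(BJ)/def2-SVP the calculation gives 14.0 kcal/mol for the 3-furyl member and 14.2 kcal/mol for the acetoxymethyl member; the gap, 0.2 kcal/mol, is too close to call.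

From B3LYP/def2-SVP to B3LYP-D3(BJ)/def2-SVP the 3-furyl member's barrier moves by -4.7 kcal/mol and the acetoxymethyl member's by -6.8 kcal/mol; the gap, the acetoxymethyl member's barrier less the 3-furyl member's, goes from +2.3 kcal/mol to +0.2 kcal/mol: a move of 2.1 kcal/mol.

Over 420 counted pairs, made of 327 reactions of this class, a barrier's move has a median size of 6.4 kcal/mol, a gap's move one of 0.6 kcal/mol, and eight of ten gaps move by no more than 1.4 kcal/mol; of the 213 pairs whose gap is called at B3LYP/def2-SVP, the order at B3LYP-D3(BJ)/def2-SVP is the same in 163, the reverse in 7 and too close to call in 43; the count takes in this pair too.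

Should a further pair of this class come up, the estimate of the gap at B3LYP-D3(BJ)/def2-SVP is the gap at B3LYP/def2-SVP, to within 1.4 kcal/mol in eight cases of ten; against a gap's 0.6 kcal/mol, a barrier's own median move is 6.4 kcal/mol: twice as much or more; the 1.4 kcal/mol comes from the spread of the gaps' moves and says nothing of the error of either level.

This pair's own move of the gap, 2.1 kcal/mol, lies beyond the 1.4 kcal/mol that covers eight cases of ten; the order of the two is called at B3LYP/def2-SVP and too close to call at B3LYP-D3(BJ)/def2-SVP.

How often such an estimate holds was counted on some computed cases of the class; for further cases it may hold less often.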